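Start with what hangs on the reacting atoms in `C=C/[CH:7]=[N+:6](/C)[O-:3].CC(C)[C:9]#[C:5]C>>C=C[C@H:7]1[N:6](C)[O:3][C:5](C)=[C:9]1C(C)C`. On the left, C7 carries a vinyl group and one hydrogen, N6 carries a methyl group and the formal positive charge, and O3 carries the formal negative charge. On the alkyne, C5 bears a methyl group and C9 bears an isopropyl group. Two new bonds form, C7-C9 and O3-C5, and C7-N6 drops to a single bond. The product ring has five atoms: O3, N6, C7, C9 and C5, with a double bond between C5 and C9.

The step drawn here, read from left to right, is a 1,3-dipolar cycloaddition of a nitrone to an alkyne.

The forecaster reasoned that conjugation with the vinyl group would make the dipole somewhat less reactive. It reasoned that an alkyne with two alkyl groups and no withdrawing group would offer only a modest orbital match. The isopropyl group beside the vinyl-bearing C7 and the methyl group on nitrogen were expected to push the barrier up as well. The forecaster expected a strongly favourable reaction because a triple bond and the nitrone pi system would give way to two new single bonds and a ring double bond. Lost vinyl conjugation and the weak nitrogen-oxygen bond in the ring should temper this a little.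

Unless something else is named, barriers are counted from the separated molecules and given in electronic energy, in the gas phase, at ωB97M-V/def2-TZVP//B3LYP-D3(BJ)/def2-SVP. The saddle point of this step stands at a barrier of 15.1 kcal/mol in electronic energy above the separated molecules at ωB97M-V/def2-TZVP//B3LYP-D3(BJ)/def2-SVP in the gas phase. The blind forecast of 22.0 kcal/mol for the barrier in electronic energy above the separated molecules at ωB97M-V/def2-TZVP//B3LYP-D3(BJ)/def2-SVP in the gas phase was 6.9 kcal/mol too high.

The next rung of the ladder is a barrier of 16.1 kcal/mol in electronic energy with zero-point energy above the separated molecules at ωB97M-V/def2-TZVP//B3LYP-D3(BJ)/def2-SVP in the gas phase. Then comes a barrier of 15.5 kcal/mol in enthalpy above the separated molecules at ωB97M-V/def2-TZVP//B3LYP-D3(BJ)/def2-SVP in the gas phase. On the cheaper level the same comparison reads no differently: at B3LYP-D3(BJ)/def2-SVP in the gas phase, enthalpy in place of electronic energy moves the barrier, counted from the separated molecules, by 0.4 kcal/mol: the two values count as about the same.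

The free energy of activation is the difference in free energy between the saddle point and the starting molecules, the quantity that enters a rate expression. The usual harmonic treatment gives a barrier of 30.0 kcal/mol in free energy (harmonic, 1 atm) above the separated molecules at ωB97M-V/def2-TZVP//B3LYP-D3(BJ)/def2-SVP in the gas phase. At B3LYP-D3(BJ)/def2-SVP in the gas phase, free energy (harmonic, 1 atm) in place of electronic energy raises the barrier, counted from the separated molecules, by 14.9 kcal/mol. Handling the low modes differently yields a barrier of 30.2 kcal/mol in free energy (low modes after Grimme, 1 atm) above the separated molecules at ωB97M-V/def2-TZVP//B3LYP-D3(BJ)/def2-SVP in the gas phase. The choice of standard state comes next, with a barrier of 28.1 kcal/mol in free energy (harmonic, 1 M) above the separated molecules at ωB97M-V/def2-TZVP//B3LYP-D3(BJ)/def2-SVP in the gas phase. Its partner with the Grimme low modes is a barrier of 28.3 kcal/mol in free energy (low modes after Grimme, 1 M) above the separated molecules at ωB97M-V/def2-TZVP//B3LYP-D3(BJ)/def2-SVP in the gas phase.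

Now to where the step leads. The geometry level has a reaction energy that comes to -31.5 kcal/mol in electronic energy between the minima at the two ends of the path at B3LYP-D3(BJ)/def2-SVP in the gas phase. The step shows a reaction energy that comes to -37.5 kcal/mol in electronic energy between the minima at the two ends of the path at ωB97M-V/def2-TZVP//B3LYP-D3(BJ)/def2-SVP in the gas phase. The calculation also has a reaction energy that comes to -44.0 kcal/mol in electronic energy between the separate, relaxed molecules of the two sides at ωB97M-V/def2-TZVP//B3LYP-D3(BJ)/def2-SVP in the gas phase. The blind forecast of -38.0 kcal/mol for the reaction energy in electronic energy between the separate, relaxed molecules of the two sides at ωB97M-V/def2-TZVP//B3LYP-D3(BJ)/def2-SVP in the gas phase was 6.0 kcal/mol too high.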